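In `[N-:5]=[N+:8]=[O:3].C/[CH:2]=[CH:6]\C1CCC1>>C[C@@H:2]1[N:5]=[N:8][O:3][C@@H:6]1C1CCC1`, the alkene carbon C2 carries a methyl group and the alkene carbon C6 carries a cyclobutyl ring, while N5 and O3 are the two ends of the chain that has N8 at its centre. As drawn, from left to right, this step is a 1,3-dipolar cycloaddition of nitrous oxide to an alkene. As drawn, O3-C6 and N5-C2 are the two bonds that form, C6-C2 drops to a single bond, and O3-N8 drops to a single bond. The product carries a ring of five atoms, with the methyl group on C2 and the cyclobutyl ring on C6. How high is the saddle point between the two ends of this path? And how far does that height move from one kind of energy to the next, and with the point from which the count starts?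

Unless something else is named, an energy here is an electronic energy at ωB97M-V/def2-TZVP on geometries from B3LYP-D3(BJ)/def2-SVP in the gas phase and a barrier is counted from the separated molecules. The saddle point of this step carries a barrier of 27.3 kcal/mol above the separated molecules, in electronic energy at ωB97M-V/def2-TZVP//B3LYP-D3(BJ)/def2-SVP in the gas phase. Zero-point vibrations enter next, and the same saddle point then has a barrier of 28.3 kcal/mol above the separated molecules, in electronic energy with zero-point energy at ωB97M-V/def2-TZVP//B3LYP-D3(BJ)/def2-SVP in the gas phase. Enthalpy comes next, with a barrier of 27.5 kcal/mol above the separated molecules, in enthalpy at ωB97M-V/def2-TZVP//B3LYP-D3(BJ)/def2-SVP in the gas phase. Free energy follows, and the calculation finds a barrier of 39.4 kcal/mol above the separated molecules, in free energy (harmonic, 1 atm) at ωB97M-V/def2-TZVP//B3LYP-D3(BJ)/def2-SVP in the gas phase. The treatment of low modes after Grimme gives each vibration an entropy between that of a harmonic oscillator and that of a free rotor, closer to the rotor the softer the vibration, and it leaves zero-point energy and enthalpy harmonic. That treatment gives a barrier of 39.5 kcal/mol above the separated molecules, in free energy (low modes after Grimme, 1 atm) at ωB97M-V/def2-TZVP//B3LYP-D3(BJ)/def2-SVP in the gas phase. The standard state is the last setting to vary. The harmonic treatment in the other standard state gives a barrier of 37.5 kcal/mol above the separated molecules, in free energy (harmonic, 1 M) at ωB97M-V/def2-TZVP//B3LYP-D3(BJ)/def2-SVP in the gas phase. The low-mode treatment there gives a barrier of 37.6 kcal/mol above the separated molecules, in free energy (low modes after Grimme, 1 M) at ωB97M-V/def2-TZVP//B3LYP-D3(BJ)/def2-SVP in the gas phase.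

From where does the count start? The same saddle point also has a barrier of 30.5 kcal/mol above the complex of the two partners, in electronic energy at ωB97M-V/def2-TZVP//B3LYP-D3(BJ)/def2-SVP in the gas phase. Its free-energy counterpart is a barrier of 33.7 kcal/mol above the complex of the two partners, in free energy (harmonic, 1 atm) at ωB97M-V/def2-TZVP//B3LYP-D3(BJ)/def2-SVP in the gas phase. Counted from the complex of the two partners the barrier in electronic energy at B3LYP-D3(BJ)/def2-SVP in the gas phase is 4.5 kcal/mol higher than counted from the separated molecules. One caution: in a basis of this size each partner borrows the other's basis functions once the two are close, which lowers the complex and the transition state by a few kcal/mol against the separated molecules (basis-set superposition).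

Where does the step lead? The step has a -11.1 kcal/mol reaction energy between the minima at the two ends of the path, in electronic energy at ωB97M-V/def2-TZVP//B3LYP-D3(BJ)/def2-SVP in the gas phase. It also has a -4.7 kcal/mol reaction energy between the minima at the two ends of the path, in electronic energy at B3LYP-D3(BJ)/def2-SVP in the gas phase.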